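At the reactant end of the path stand two separate molecules, and the step as a whole is drawn as `C=C[N:5]=[N+:9]=[N-:6].CC(=O)OCC[C:2]#[CH:1]>>C=C[n:5]1[n:9][n:6][cH:1][c:2]1CCOC(C)=O`. One partner, `C=C[N:5]=[N+:9]=[N-:6]`, is an azide: a chain of three nitrogen atoms, N5, N9 and N6, with a vinyl group attached to N5. N9 carries a positive formal charge and N6 a negative one, and N6 is bonded to nothing but N9. The other, `[CH:1]#[C:2]CCOC(C)=O`, holds a carbon-carbon triple bond between C1 and C2. Besides C2, C1 carries only a hydrogen atom. C2 carries a chain of two methylene groups, and that chain ends in the oxygen of an ester group.

The step drawn here, read from left to right, is a 1,3-dipolar cycloaddition of an azide to an alkyne.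

The right side of the arrow tells which atoms meet. The product holds a five-membered ring. Going round that ring one passes N5, N9, N6, C1 and C2, and C2 closes back onto N5. N5 keeps its vinyl group, C2 keeps its chain with the ester group, and C1 keeps its hydrogen. Two new bonds are needed: N5-C2 forms at one end of the azide and N6-C1 forms at the other. The two ends of the azide, N5 and N6, each find one carbon of the triple bond. No atom leaves the molecule.

Two conventions come in here. What follows is electronic energy at B3LYP-D3(BJ)/def2-SVP in the gas phase, with each barrier counted from the complex of the two partners, wherever nothing else is named. By bond order is meant the Wiberg bond order in the IAO basis, by charge the IAO charge. How far apart do N5 and C2 stand, and N6 and C1, partway up the path? The point at 25% of the stretch of the path in which the bonds change has an electronic energy at B3LYP-D3(BJ)/def2-SVP in the gas phase of 18.5 kcal/mol above the complex of the two partners, with 2.29 Å for N5-C2 (bond order 0.20), 2.17 Å for N6-C1 (0.27).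

Where does the transition state for N5-C2 and N6-C1 lie? The transition state comes at 30% of the stretch of the path in which the bonds change. And how far have the forming bonds N5-C2 and N6-C1 come at that point? The two forming bonds have made 23% of their change in bond order at the transition state, on average: by that measure (under 40% early, over 60% late) it is early; where it lies on the way, in per cent of the stretch, is another measure.

How high is the transition state that joins N5 to C2 and N6 to C1? The calculation finds an 18.9 kcal/mol barrier at B3LYP-D3(BJ)/def2-SVP in the gas phase, in electronic energy, above the complex of the two partners. Beside it stands a 23.9 kcal/mol barrier at ωB97M-V/def2-TZVP//B3LYP-D3(BJ)/def2-SVP in the gas phase, in electronic energy, above the complex of the two partners.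

The path runs in one stage. What has become of N5-C2 and N6-C1 further along, on the far side of the transition state? The point at 73% of the stretch of the path in which the bonds change has an electronic energy at B3LYP-D3(BJ)/def2-SVP in the gas phase of 17.1 kcal/mol below the complex of the two partners, with 1.82 Å for N5-C2 (bond order 0.81), 1.55 Å for N6-C1 (1.04). At 73% of that stretch the path is not yet at its end: the energy there lies 48.3 kcal/mol above the minimum at the product end of the path. The calculation arrives at a -65.4 kcal/mol reaction energy at B3LYP-D3(BJ)/def2-SVP in the gas phase, in electronic energy, between the minima at the two ends of the path.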